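What does the saddle point between these two molecules look like, and what does it cost to reach it?

The reaction as drawn is `N#CC[C:2](CC#N)=[O+:3][O-:9].COCC[OH:7]>>COCC[O:7][C:2](CC#N)(CC#N)[O:3][OH:9]`.

The step drawn here, read from left to right, is an addition of the O-H bond of a single water or alcohol molecule across a carbonyl oxide, computed in the gas phase.

Partner A is `N#CC[C:2](CC#N)=[O+:3][O-:9]`, which bears C2, O3 and O9, and partner B is `COCC[OH:7]`, which bears O7 and H7.

In partner A, C2 carries two cyanomethyl arms and a double bond to O3; O3 has a positive formal charge and is bonded to O9, which has a negative one. In partner B, O7 carries H7 and a methoxyethyl chain. The product has O7 on C2 and the former H7 on O9, and neither O3 nor O9 has a formal charge there. Two bonds form, C2-O7 and O9-H7, and O7-H7 breaks. C2-O3 drops to a single bond.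

How long are the three reacting bonds at the saddle point? The optimised structure has lengths of 2.03 Å for C2-O7 and 1.52 Å for O9-H7 and 1.05 Å for O7-H7 at the transition state. For comparison, the breaking bond starts with an O7-H7 distance of 0.98 Å at the reactant end of the path, and the forming bonds end with a C2-O7 distance of 1.39 Å at the product end of the path and an O9-H7 distance of 0.97 Å.

Lengths now give way to bond orders: by bond order is meant the Wiberg bond order in the IAO basis, by charge the IAO charge, at B3LYP-D3(BJ)/def2-SVP. How far has each bond come? In the calculation, C2-O7 has made 31% of its change in bond order at the transition state, O9-H7 has made 19% of its change in bond order, and O7-H7 has made 18% of its change in bond order. On average the three forming and breaking bonds stand at 23% of their change in bond order, and the transition state is early. Do the two bonds to H7 move in concert? Along the path O9-H7 and O7-H7 change together, and the path has a single stage.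

Which partner gives electrons to the other? The gap from the HOMO of partner A to the LUMO of partner B at B3LYP-D3(BJ)/def2-SVP, 8.6 eV, is larger than the gap from the HOMO of partner B to the LUMO of partner A at B3LYP-D3(BJ)/def2-SVP, 3.5 eV. Partner B's reacting oxygen has -0.56 e on O7 at the reactant end of the path, and then -0.47 e on O7 at the transition state. The terminal oxygen of partner A has -0.43 e on O9 at the reactant end of the path, and then -0.47 e on O9 at the transition state.

Energies come next, and here the level is ωB97M-V/def2-TZVP//B3LYP-D3(BJ)/def2-SVP in the gas phase, energies are told in electronic energy and a barrier is measured from the complex of the two partners, save where something else is named. What does it cost to bend each partner into shape? The electronic distortion energy of partner B at B3LYP-D3(BJ)/def2-SVP in the gas phase, 7.1 kcal/mol, is smaller than that of partner A, 17.3 kcal/mol. Against this cost stands an electronic interaction energy of -31.1 kcal/mol between the two distorted partners at the transition state at B3LYP-D3(BJ)/def2-SVP in the gas phase.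

How high, then, is the saddle point? The calculation gives a barrier of 4.6 kcal/mol at ωB97M-V/def2-TZVP//B3LYP-D3(BJ)/def2-SVP in the gas phase, in electronic energy, above the complex of the two partners. Where does the step end? It ends with a -42.4 kcal/mol reaction energy at ωB97M-V/def2-TZVP//B3LYP-D3(BJ)/def2-SVP in the gas phase, in electronic energy, between the minima at the two ends of the path.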